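Here is the step on the board: `COC(=O)[C:1](C(C)=O)=[N+:2]=[N-:6].C/[CH:5]=[CH:4]\CC#N>>COC(=O)[C@:1]1(C(C)=O)[N:2]=[N:6][C@H:4](CC#N)[C@@H:5]1C`. C1, the diazo carbon, carries a methyl ester group and an acetyl group, and N2 and N6 complete the diazo unit. In the alkene, C5 carries a methyl group and C4 carries a methylene group bearing a cyano group, and the two substituents stand cis on the double bond as drawn.

The step drawn here, read from left to right, is a 1,3-dipolar cycloaddition of a diazo compound to an alkene.

Let us read the bonds off the two sides. C1-C5 forms and N6-C4 forms, and the product has a five-membered ring of C1, N2, N6, C4 and C5. C5-C4 drops to a single bond, and so does C1-N2. At the saddle point, the reacting atoms form a ring of five atoms.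

Now we have three questions for the calculation. How high does the saddle point lie above the two separated molecules? What is the energy of the whole step? And how far do those numbers differ from level to level?

We optimise the saddle point and the minima on both sides at B3LYP-D3(BJ)/def2-SVP, and every other level is a single point on those structures. For what comes next, the level is B3LYP-D3(BJ)/def2-SVP in the gas phase, the energies are given in electronic energy and a barrier is counted from the separated molecules, unless something else is named. We start from the level of the optimisation, where the calculation gives a 15.5 kcal/mol barrier at B3LYP-D3(BJ)/def2-SVP in the gas phase, in electronic energy, above the separated molecules. Going from left to right across the step, we have a reaction energy of -21.6 kcal/mol at B3LYP-D3(BJ)/def2-SVP in the gas phase, in electronic energy, between the separate, relaxed molecules of the two sides.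

Next on the board is a single point on the structures we already hold, and here we find a 15.2 kcal/mol barrier at PBE0-D3(BJ)/def2-SVP//B3LYP-D3(BJ)/def2-SVP in the gas phase, in electronic energy, above the separated molecules. For the whole step, we write down a reaction energy of -28.9 kcal/mol at PBE0-D3(BJ)/def2-SVP//B3LYP-D3(BJ)/def2-SVP in the gas phase, in electronic energy, between the separate, relaxed molecules of the two sides. What is the shift in the barrier? With B3LYP-D3(BJ)/def2-SVP as the reference, PBE0-D3(BJ)/def2-SVP//B3LYP-D3(BJ)/def2-SVP moves the barrier, counted from the separated molecules, by no more than 0.3 kcal/mol, in electronic energy in the gas phase: the two values count as about the same.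

Last comes one more single point on the same structures, and the saddle point now stands at a 24.8 kcal/mol barrier at ωB97X-D/def2-TZVP//B3LYP-D3(BJ)/def2-SVP in the gas phase, in electronic energy, above the separated molecules. Across the whole step, we note a reaction energy of -21.9 kcal/mol at ωB97X-D/def2-TZVP//B3LYP-D3(BJ)/def2-SVP in the gas phase, in electronic energy, between the separate, relaxed molecules of the two sides. And the shift in the barrier at this last level? With B3LYP-D3(BJ)/def2-SVP as the reference, ωB97X-D/def2-TZVP//B3LYP-D3(BJ)/def2-SVP gives a barrier, counted from the separated molecules, that is 9.3 kcal/mol higher, in electronic energy in the gas phase.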